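`CCC(=O)C[S:8][O:5][CH2:9][C:2]#[CH:3]`

A ketone chain sits on S8 and a propargyl group sits on O5 in the step `CCC(=O)C[S:8][O:5][CH2:9][C:2]#[CH:3]>>CCC(=O)C[S@:8]([CH:3]=[C:2]=[CH2:9])=[O:5]`. The step drawn here, read from left to right, is a [2,3]-sigmatropic rearrangement of a propargylic sulfenate to an allenyl sulfoxide.

What does the reactant hold at its reacting atoms? In `[CH:3]#[C:2][CH2:9][O:5][S:8]CC(=O)CC`, S8 has two single bonds, one to O5 and one to a methylene carbon. That methylene carbon stands next to the carbonyl carbon of the ketone, whose other side bears an ethyl group. O5 links S8 to C9. C9 is a methylene carbon with two hydrogens, and it is joined to C2. C2 and C3 share a triple bond, and C3 is the alkyne end, with one hydrogen.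

Which bonds form and which break? C3-S8 forms, joining the alkyne end to sulfur. C9-O5 breaks, so the propargyl carbon chain leaves oxygen and stays attached through its other end.

Which bonds change their order? O5-S8 rises to a double bond. C2-C9 rises to a double bond. C3-C2 drops to a double bond. All five changes belong to the same step.

What do the reacting atoms form at the saddle point? There they form a ring of five atoms: C3, C2, C9, O5 and S8.

What is new in `[CH2:9]=[C:2]=[CH:3][S@:8](=[O:5])CC(=O)CC`? C3, C2 and C9 now make up an allene, with a methylene end at C9. S8 bears the oxygen, the allene and the ketone chain, and it is drawn with a defined configuration.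

Geometries from B3LYP-D3(BJ)/def2-SVP; on them electronic energies in the gas phase, barriers from the reactant at its lowest located minimum. At B3LYP-D3(BJ)/def2-SVP this step's barrier is 22.9 kcal/mol, at B3LYP-D3(BJ)/def2-TZVP 17.2 kcal/mol: a move by -5.7 kcal/mol. Over 42 steps of the class, computed alike, that change has a median of -5.3 kcal/mol; its middle eight tenths run from -6.0 kcal/mol to -4.3 kcal/mol: this step lies inside that span. Add the class's median to a barrier at B3LYP-D3(BJ)/def2-SVP: in eight of ten or more of these steps the sum lay within 1.0 kcal/mol of the barrier at B3LYP-D3(BJ)/def2-TZVP; on a next step of the class allow for as much. On this step itself 22.9 kcal/mol with the median added gives 17.6 kcal/mol, 0.4 kcal/mol from the 17.2 kcal/mol at B3LYP-D3(BJ)/def2-TZVP: within that allowance; taken as it is, the barrier at B3LYP-D3(BJ)/def2-SVP misses that at B3LYP-D3(BJ)/def2-TZVP by 5.7 kcal/mol; this step is one of the 42 steps counted.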